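`CC[N-:7]/[N+:1](C)=[N:6]/C.O=[N+]([O-])[CH:4]=[CH2:5]`

Two bonds have to be made here, N6-C5 and N7-C4, and the whole job is drawn in this one line: `CC[N-:7]/[N+:1](C)=[N:6]/C.O=[N+]([O-])[CH:4]=[CH2:5]>>CC[N:7]1[N:1](C)[N:6](C)[CH2:5][C@@H:4]1[N+](=O)[O-]`. The step drawn here, read from left to right, is a 1,3-dipolar cycloaddition of an azimine to an alkene. Nothing drawn is broken outright, but N6-N1 drops to a single bond and C5-C4 drops to a single bond.

Look at what each partner brings. The nitrogen chain `CC[N-:7]/[N+:1](C)=[N:6]/C` runs N7, N1, N6. N7 carries the ethyl group and the negative charge, N1 carries a methyl group and the positive charge, and N6 carries the other methyl group and is double-bonded to N1. The alkene `[CH2:5]=[CH:4][N+](=O)[O-]` has just two carbons: C4 bears the nitro group and C5 is the methylene end. So the two ends of the nitrogen chain have to bond to the two carbons, N6 to C5 and N7 to C4. The product `CC[N:7]1[C@@H:4]([N+](=O)[O-])[CH2:5][N:6](C)[N:1]1C` then holds a five-membered ring of N1, N6, C5, C4 and N7, with no formal charge left on N7 or N1, and the nitro group stays on C4.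

What a synthetic chemist wants from this is a height for the climb and an order of events. Follow the path from the reactant end. Unless something else is named, an energy here is an electronic energy at B3LYP-D3(BJ)/def2-SVP in the gas phase and a barrier is counted from the complex of the two partners. The transition state computed for this step is the exo one. Charges are IAO charges and bond orders are Wiberg bond orders in the IAO basis.

Keep an eye on the two gaps, N6 to C5 and N7 to C4. 27% into the stretch of the path in which the bonds change, the electronic energy at B3LYP-D3(BJ)/def2-SVP in the gas phase stands at 8.3 kcal/mol above the complex of the two partners; N6-C5 is 2.10 Å long (bond order 0.31), N7-C4 is 2.65 Å long (0.13).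

Where does the transition state lie? The transition state is reached at 39% of the stretch of the path in which the bonds change. In the calculation that transition state carries a 10.5 kcal/mol barrier above the complex of the two partners, in electronic energy at B3LYP-D3(BJ)/def2-SVP in the gas phase. Beside it stands a 13.7 kcal/mol barrier above the complex of the two partners, in electronic energy at ωB97M-V/def2-TZVP//B3LYP-D3(BJ)/def2-SVP in the gas phase.

Which of N6-C5 and N7-C4 has come further there? At the transition state, N6-C5 is further along than N7-C4. And how far have the two got on average? At the transition state the two forming bonds stand, on average, at 36% of their change in bond order; under 40% counts as early and over 60% as late, so it is early; the per cent of the stretch measures something else, the place on the way.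

Do the two bonds change together or one after the other? Along the path N7-C4 lags behind N6-C5. Bond by bond, N6-C5 reaches half of its change at 38% of the stretch of the path in which the bonds change, and N7-C4 reaches half of its change at 68% of that stretch. Along the path the bonds change in one stage.

On the product side of the path, the atoms to read again are N6, C5, N7 and C4. 98% into the stretch of the path in which the bonds change, the electronic energy at B3LYP-D3(BJ)/def2-SVP in the gas phase stands at 17.0 kcal/mol below the complex of the two partners; N6-C5 is 1.47 Å long (bond order 0.98), N7-C4 is 1.59 Å long (0.92). At 98% of that stretch the path is not yet at its end: the energy there lies 5.4 kcal/mol above the minimum at the product end of the path. The calculation finds a reaction energy that comes to -22.4 kcal/mol between the minima at the two ends of the path, in electronic energy at B3LYP-D3(BJ)/def2-SVP in the gas phase.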